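The reactant `C[C@@H:4]1[CH:3]=[C:7](c2cccc([N+](=O)[O-])c2)[CH2:2][S:6]1(=O)=O` is a five-membered ring of one sulfur and four carbons. S6 carries two oxygens and is bonded to two ring carbons, C4 and C2. C4 bears a methyl group and one hydrogen and is a stereocentre, while C2 is a plain methylene. Between them lie C3 and C7, joined by the ring's double bond, with one hydrogen on C3 and on C7 an aryl ring that has a nitro group in the meta position.

Loss of sulfur dioxide, `O=[S:6]=O`, from this ring has to break two bonds, C4-S6 and C2-S6. C4-C3 then rises to a double bond, C7-C2 rises to a double bond, and C3-C7 drops to a single bond. Both paths share this list of bonds. The fork lies at the new C4-C3 double bond, where the methyl group and C7 can end on opposite sides, in the E-alkene `[CH2:2]=[C:7](/[CH:3]=[CH:4]/C)c1cccc([N+](=O)[O-])c1`, or on the same side, in the Z-alkene `[CH2:2]=[C:7](/[CH:3]=[CH:4]\C)c1cccc([N+](=O)[O-])c1`. C2 carries two hydrogens, and no such choice arises at that end.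

The forecaster reasoned that the methyl group on C4 would swing one of two ways as the sulfur departed. An outward turn would leave the methyl group trans to C7 and would send it into open space, with only the hydrogen on C3 nearby. An inward turn would bring it cis to C7 and near the space taken up by the aryl ring and the methylene at C2. The forecaster thought that the inward turn would be the costly one. The aryl group on C7 should enlarge that cost. The nitro group was thought to be too remote to tell the paths apart. The forecaster expected that the E-alkene path would have the lower barrier, and it guessed how far the Z-alkene path would lie above.

Energies are given in electronic energy at ωB97M-V/def2-TZVP//B3LYP-D3(BJ)/def2-SVP in the gas phase, unless something else is named, and a barrier is counted from the reactant at its lowest located minimum. The blind forecast that the E-alkene path would have the lower barrier holds: the barrier in electronic energy above the reactant at its lowest located minimum at ωB97M-V/def2-TZVP//B3LYP-D3(BJ)/def2-SVP in the gas phase on the E-alkene path, 32.0 kcal/mol, is lower than that on the Z-alkene path, 37.6 kcal/mol. On the size of the separation, the blind forecast of 3.0 kcal/mol for the gap by which the E-alkene path would lie below the other, both barriers taken in electronic energy above the reactant at its lowest located minimum at ωB97M-V/def2-TZVP//B3LYP-D3(BJ)/def2-SVP in the gas phase, came out 2.6 kcal/mol too small. In the calculation, the barrier in electronic energy above the reactant at its lowest located minimum at ωB97M-V/def2-TZVP//B3LYP-D3(BJ)/def2-SVP in the gas phase of the Z-alkene path lies 5.6 kcal/mol above that of the E-alkene path. The E-alkene path is favoured over the Z-alkene path, of the paths computed.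

For the transition states themselves, the bond orders are of Wiberg's kind, in the IAO basis and the charges are IAO charges, at B3LYP-D3(BJ)/def2-SVP. The transition state is central in both paths. How far has each carbon-sulfur bond travelled at these two saddle points? C4-S6 is further along than C2-S6 at the E-alkene transition state, and at the Z-alkene transition state, C2-S6 is less advanced than C4-S6. At the end that bears the methyl group, the share of its change in bond order that C4-S6 has made at the Z-alkene transition state, 69%, is larger than that at the E-alkene transition state, 63%. At the methylene end, the share of its change in bond order that C2-S6 has made at the Z-alkene transition state, 45%, is larger than that at the E-alkene transition state, 39%.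

Turning to the charges, the two paths are about the same in the charge on C4 and the charge on C2, all at the transition state. The remaining atom to inspect is the sulfur, where the charge on S6 at the E-alkene transition state, 1.52 e, is more positive than that at the Z-alkene transition state, 1.49 e.

Beyond the transition states lie the separated products, and there the reaction energy in electronic energy between the separate, relaxed molecules of the two sides at ωB97M-V/def2-TZVP//B3LYP-D3(BJ)/def2-SVP in the gas phase on the Z-alkene path, 19.5 kcal/mol, is higher than that on the E-alkene path, 17.2 kcal/mol. And the two barriers at the level of the geometries? The barrier in electronic energy above the reactant at its lowest located minimum at B3LYP-D3(BJ)/def2-SVP in the gas phase on the Z-alkene path, 23.4 kcal/mol, is higher than that on the E-alkene path, 19.0 kcal/mol.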